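Start with what you can read straight off the drawing: `Br[C:7]#[N+:3][O-:9].COC(=O)C1=CC(=O)[CH:2]=[CH:8]C1=O>>COC(=O)C1=CC(=O)[C@@H:2]2[C:7](Br)=[N:3][O:9][C@@H:8]2C1=O`. On the left, C7 carries a bromine and is triple-bonded to N3. N3 bears a formal plus charge and carries O9, which bears a formal minus charge. In the other partner, C2 and C8 are the two carbons of a ring double bond. Each of them has a ring carbonyl group next to it, and the ring's other double bond carries the methyl ester group. What must change? C7-C2 forms and O9-C8 forms, C7-N3 drops to a double bond, and C2-C8 drops to a single bond. The product has a five-membered ring of C2, C7, N3, O9 and C8.

The step drawn here, read from left to right, is a 1,3-dipolar cycloaddition of a nitrile oxide to an alkene.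

So how high is the barrier, and what happens to that number when you change the kind of energy? From where should you count it? Let us fix our terms: barriers are counted from the separated molecules; unless something else is named they are given in electronic energy, in the gas phase, at ωB97M-V/def2-TZVP//B3LYP-D3(BJ)/def2-SVP. For this saddle point the calculation gives a barrier of 6.6 kcal/mol at ωB97M-V/def2-TZVP//B3LYP-D3(BJ)/def2-SVP in the gas phase, in electronic energy, above the separated molecules.

Now walk through the kinds of energy. Zero-point energy comes next, with a barrier of 7.1 kcal/mol at ωB97M-V/def2-TZVP//B3LYP-D3(BJ)/def2-SVP in the gas phase, in electronic energy with zero-point energy, above the separated molecules. Enthalpy brings a barrier of 6.4 kcal/mol at ωB97M-V/def2-TZVP//B3LYP-D3(BJ)/def2-SVP in the gas phase, in enthalpy, above the separated molecules.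

What about free energy? The free energy of activation is the difference in free energy between the saddle point and its starting species at a given temperature and standard state. Here you meet a barrier of 19.6 kcal/mol at ωB97M-V/def2-TZVP//B3LYP-D3(BJ)/def2-SVP in the gas phase, in free energy (harmonic, 1 atm), above the separated molecules. A different treatment of the low modes gives a barrier of 19.9 kcal/mol at ωB97M-V/def2-TZVP//B3LYP-D3(BJ)/def2-SVP in the gas phase, in free energy (low modes after Grimme, 1 atm), above the separated molecules. Turn to the other standard state, and the harmonic treatment gives a barrier of 17.7 kcal/mol at ωB97M-V/def2-TZVP//B3LYP-D3(BJ)/def2-SVP in the gas phase, in free energy (harmonic, 1 M), above the separated molecules. With the Grimme treatment, the same standard state gives a barrier of 18.0 kcal/mol at ωB97M-V/def2-TZVP//B3LYP-D3(BJ)/def2-SVP in the gas phase, in free energy (low modes after Grimme, 1 M), above the separated molecules.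

Now move the zero. Where else can the count begin? The two partners also form a complex, the minimum at the reactant end of the path. From there you find a barrier of 12.8 kcal/mol at ωB97M-V/def2-TZVP//B3LYP-D3(BJ)/def2-SVP in the gas phase, in electronic energy, above the complex of the two partners. In the same count, the free energy gives a barrier of 14.0 kcal/mol at ωB97M-V/def2-TZVP//B3LYP-D3(BJ)/def2-SVP in the gas phase, in free energy (low modes after Grimme, 1 M), above the complex of the two partners. How far apart do the two zeros lie? At the geometry level, counted from the complex of the two partners the barrier in electronic energy at B3LYP-D3(BJ)/def2-SVP in the gas phase is 8.4 kcal/mol higher than counted from the separated molecules. One caution: in a basis of this size each partner borrows the other's basis functions once the two are close, which lowers the complex and the transition state by a few kcal/mol against the separated molecules (basis-set superposition).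

And where does the step lead? The path has a -32.3 kcal/mol reaction energy at B3LYP-D3(BJ)/def2-SVP in the gas phase, in electronic energy, between the minima at the two ends of the path. The path also has a -42.5 kcal/mol reaction energy at ωB97M-V/def2-TZVP//B3LYP-D3(BJ)/def2-SVP in the gas phase, in electronic energy, between the minima at the two ends of the path.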